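`C[Si](C)(C)C[C:8]#[N+:3][N-:2][CH:1]=[CH2:5]`

Which bonds among C8, N3, N2, C1 and C5 have to be made and broken in `C[Si](C)(C)C[C:8]#[N+:3][N-:2][CH:1]=[CH2:5]>>C[Si](C)(C)C[C:8]1=[N:3][N:2]=[CH:1][CH2:5]1`, and what barrier does this step have?

The step drawn here, read from left to right, is a 1,5-electrocyclisation of an N-vinyl nitrile imine.

The one bond to be made is C8-C5, and it joins the two ends of the chain C8, N3, N2, C1, C5. No bond along this chain is lost outright; the others differ only in order between the two drawn structures. The reactant is an open chain. C8 is triple-bonded to N3 and bears no hydrogen; its one substituent is a methylene group carrying a trimethylsilyl group. N3 has the formal positive charge and N2 the formal negative charge, and a single bond links these two nitrogens. N2 carries the vinyl group, whose inner carbon C1 bears one hydrogen and whose terminal carbon C5 bears two. The two reacting ends are therefore a substituted carbon, C8, and an unsubstituted methylene end, C5.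

C8-C5 forms. C8-N3, triple as drawn in the reactant, is a double bond in the product. N2-C1 rises to a double bond, and C1-C5 drops to a single bond. N2-N3 is drawn single on both sides. The product is a five-membered ring with two neighbouring nitrogens, and neither of them bears a substituent or a formal charge. In this ring C5 is a methylene carbon bonded to C8 and C1, C1 keeps its one hydrogen, and the silylmethyl side chain stays on C8.

Gas phase, electronic energies, barriers from the reactant at its lowest located minimum; the geometries come from B3LYP-D3(BJ)/def2-SVP.

Between B3LYP-D3(BJ)/def2-SVP and B3LYP-D3(BJ)/def2-TZVP this step's barrier moves by -1.3 kcal/mol: from 16.7 kcal/mol to 15.4 kcal/mol.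

That move has a median of -1.1 kcal/mol in its class (52 steps computed alike) and runs from -1.4 kcal/mol to -0.9 kcal/mol in eight of ten: this step lies inside that span.

Add the class's median to a barrier at B3LYP-D3(BJ)/def2-SVP: in eight of ten or more of these steps the sum lay within 0.3 kcal/mol of the barrier at B3LYP-D3(BJ)/def2-TZVP; on a next step of the class allow for as much.

For this step too the sum came within the allowance: 15.6 kcal/mol, 0.2 kcal/mol from its barrier at B3LYP-D3(BJ)/def2-TZVP; without the median added the miss is 1.3 kcal/mol; this step is itself among the 52 steps counted.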